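`[C@@H:4]1([c:11]2[cH:9]cccc2)[N:6]([CH2:7]c2cccnc2)[CH2:2][CH2:8][C@H:12]([C@@H:1]1[C:5]([O:10]CC=C)=O)[c:3]1ccccc1CC`

The part that moves is the nitrogen ring C1-C4-N6-C2-C8-C12, which carries an allyl ester through C5 on C1, a phenyl group through C11 on C4, a pyridylmethyl group through C7 on N6 and an ortho-ethylphenyl group through C3 on C12: `[C@@H:4]1([c:11]2[cH:9]cccc2)[N:6]([CH2:7]c2cccnc2)[CH2:2][CH2:8][C@H:12]([C@@H:1]1[C:5]([O:10]CC=C)=O)[c:3]1ccccc1CC`. Atoms C2 and C8 bear only hydrogen, and N6 is bonded to C4, C2 and C7. No bond forms or breaks: this is a piperidine ring leaving its chair. In the chair, C5 on C1 is equatorial, C11 on C4 is axial, C7 on N6 is axial and C3 on C12 is equatorial. The energies and structures rest on OrbMol v2, a neural network potential.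

The forecaster, working from the drawing alone, read the starting chair as already strained, with the aryl group on C4 and the pyridylmethyl group on N6 each crowded by axial hydrogens across the ring. It judged that twisting out of the chair would relieve those cross-ring contacts, and that a nitrogen ring would need somewhat less effort than an all-carbon ring, the torsion about its carbon–nitrogen bonds being softer. Against this it weighed the eclipsing that flattening the C1-C12 or C1-C4 segment would force on the substituents, and it concluded that the drop could not be large. It placed the easiest path on the unsubstituted side, around N6 and C2-C8, where the nitrogen could relax and the group on N6 could swing outward. The ester, it supposed, would rotate away from the aryl group on C4, and the ethylphenyl ring would turn to ease its contacts while the aryl rings kept part of their dispersion contact. Its forecast was a barrier somewhat below that of the parent ring.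

The calculation followed the ring from start to end. From the chair the ring moves to a twist-boat. The potential stands in for ωB97M-V in def2-TZVPD. The group joined through C5-C1 turns as well. The group joined through C4-C11 turns as well. The zero is the first minimum, with gas-phase electronic energy. Along this path the ring crosses a barrier of 11.2 kcal/mol. The barrier rests on a single initial conformer. The guess for the barrier, 8.0 kcal/mol, proved 3.2 kcal/mol too low. The end lies at -0.9 kcal/mol against the start, which counts as level. The angle sum at N6 reads 343° at the top of the barrier, against about 340° in the chair and about 335° in the twist-boat. Whether this chair is the lower of the two was not computed. This is the first leg of a ring inversion; the way on to the other chair was not computed.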